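`CC[CH:4]=[C:6]=O.O=[C:7]=[CH:1]Cl`

C4-C7, C6-C1, C4-C6 and C1-C7 are the bonds you have to keep your eye on in this reaction: `CC[CH:4]=[C:6]=O.O=[C:7]=[CH:1]Cl>>CC[C@@H:4]1[C:6](=O)[C@@H:1](Cl)[C:7]1=O`. As drawn, from left to right, this step is a [2+2] cycloaddition of two ketenes to a cyclobutane-1,3-dione.

What are the two molecules? On the left stands `CC[CH:4]=[C:6]=O`, ethylketene. You have a chain of three atoms there: C4, then C6, then an oxygen, with a double bond from C4 to C6 and another from C6 to the oxygen. C4 carries an ethyl group and one hydrogen, and C6 carries nothing beyond its two double bonds. The partner is `O=[C:7]=[CH:1]Cl`, chloroketene. Here C1 is double-bonded to C7, and C7 is double-bonded to its oxygen. C1 carries a chlorine and one hydrogen, and C7 again carries nothing beyond its two double bonds.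

Which atom goes to which? C4, the ethyl-bearing end of ethylketene, joins C7, the carbonyl carbon of chloroketene: C4-C7 forms. C6, the carbonyl carbon of ethylketene, joins C1, the chlorine-bearing end of chloroketene: C6-C1 forms.

And the double bonds between carbons? C4-C6 drops to a single bond, and C1-C7 drops to a single bond. Both carbon-oxygen double bonds stay as drawn, and no bond breaks.

What do you have on the right, then? A new four-membered ring, made of carbon atoms alone. C6 and C7 are now ketone carbons, with C1 between them on one side and C4 on the other. C4 bears the ethyl group and its hydrogen, C1 the chlorine and its hydrogen, and each of these two atoms is drawn as a stereocentre.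

Both barriers are electronic energies in the gas phase, counted from the separated molecules, on geometries from B3LYP-D3(BJ)/def2-SVP. From B3LYP-D3(BJ)/def2-SVP to ωB97M-V/def2-TZVP this step's barrier goes from 7.1 kcal/mol to 10.8 kcal/mol: by +3.7 kcal/mol. Among the 99 steps of its class computed alike the median move is +4.6 kcal/mol; between +3.6 kcal/mol and +5.9 kcal/mol lie eight of ten: this step lies inside that span. What to allow for on a next step of this class computed alike: 1.3 kcal/mol around the barrier at B3LYP-D3(BJ)/def2-SVP with the class's median added, as in eight of ten or more of these steps. This step's own sum, 11.7 kcal/mol, misses its barrier at ωB97M-V/def2-TZVP by 0.9 kcal/mol: within the allowance; without the median added the miss is 3.7 kcal/mol; this step is one of the 99 steps counted.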